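Groups at the reacting atoms, straight off the drawing of `O=C1C[C:8]2(O[CH2:6]2)[CH2:5]1>>O=C1C[C:8](O[CH3:6])=[CH:5]1`: C8 is a spiro carbon with no hydrogen on it, carrying the epoxide oxygen, the epoxide methylene C6 and two carbons of a cyclobutanone ring, one of them C5. C5 is a methylene bonded to C8 and to the ketone carbon, and H5 is one of its two hydrogens. The bonds that change in this step: a carbon-hydrogen bond forms, a carbon-carbon bond breaks, a carbon-hydrogen bond breaks and a carbon-carbon single bond becomes a double bond; the members of its class, steps that start from one molecule, drawn from two public data sets and recomputed here, share this pattern. The class takes in which changing bonds share an atom and leaves out all else in a structure; in size the members go up to 10 non-hydrogen atoms.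

The reactant is a spiro compound: a four-membered ring holding the ketone and a three-membered epoxide ring, with C8 as the one atom they share. The ketone carbon is bonded to C5 and to an unlabelled methylene, and that methylene closes the four-membered ring at C8. On the hydrogen side of the step, C5-H5 breaks and C6-H5 forms. On the carbon side, C8-C6 breaks, which opens the epoxide ring between those two atoms, and C8-C5 rises to a double bond. At the saddle point C5, H5, C6 and C8 make up a ring of four atoms. The product is a cyclobutenone carrying a methoxy group on C8: C6 is now a methyl carbon with three hydrogens, bonded to the oxygen alone, C8 bears that oxygen and the double bond to C5, and C5 bears one hydrogen.

One level throughout, B3LYP-D3(BJ)/def2-SVP, geometries and harmonic frequencies included; 298.15 K, an ideal gas at 1 atm; in this class one molecule passes through the saddle point; each barrier is taken from the minimum at the reactant end of the path. Three terms lead from the electronic barrier to the free energy of activation: zero-point energy, thermal enthalpy, and minus the temperature times the entropy, each as a change. -2.9 kcal/mol: that is the correction of this step, whose barrier is 83.0 kcal/mol in electronic energy and 80.1 kcal/mol in free energy. Over 270 counted steps of the class: a median correction of -3.1 kcal/mol, -6.1 kcal/mol to -2.0 kcal/mol for four in five; this step's correction lies inside that range. With 3.1 kcal/mol taken off, the electronic barrier met the barrier in free energy within 3.0 kcal/mol in at least four of five counted steps; the same serves for a further step of the class. Here: 79.9 kcal/mol with the median correction, 80.1 kcal/mol by the calculation: 0.2 kcal/mol apart, inside the margin.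

How often such an estimate holds was counted on some computed cases of the class; for further cases it may hold less often.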